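Student: When someone quotes "the barrier" for this cycloaddition, which number do they mean?

Tutor: Let us begin with the structures. In `C[C:7]#[N+:6][O-:9]` a methyl group sits on C7, and the chain C7, N6, O9 carries a formal positive charge on N6 and a formal negative charge on O9. In `CC(=O)/[CH:2]=[CH:1]/Cl` an acetyl group sits on C2 and a chlorine atom on C1. The product is `CC(=O)[C@@H:2]1[C:7](C)=[N:6][O:9][C@H:1]1Cl`. Two bonds form: C7-C2 forms and O9-C1 forms. The triple bond C7-N6 drops to a double bond, and the double bond C2-C1 drops to a single bond. At the saddle point the reacting atoms make a ring of five atoms. How high is that saddle point, in which kind of energy, and counted from where?

A convention comes before any number: unless something else is named, an energy here is an electronic energy at ωB97M-V/def2-TZVP on geometries from B3LYP-D3(BJ)/def2-SVP in the gas phase, and a barrier is counted from the separated molecules. On that footing the calculation finds a 10.4 kcal/mol barrier in electronic energy above the separated molecules at ωB97M-V/def2-TZVP//B3LYP-D3(BJ)/def2-SVP in the gas phase.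

Now we go through the kinds of energy in turn. With the vibrations in their ground state included, the same saddle point has an 11.6 kcal/mol barrier in electronic energy with zero-point energy above the separated molecules at ωB97M-V/def2-TZVP//B3LYP-D3(BJ)/def2-SVP in the gas phase. The thermal correction comes next, and going from electronic energy to enthalpy at B3LYP-D3(BJ)/def2-SVP in the gas phase moves the barrier, counted from the separated molecules, by 0.4 kcal/mol, which counts as about the same. The free energy of activation is the free energy of the transition state minus that of the chosen starting point, at a stated temperature and standard state. For this step the computed value is a 23.9 kcal/mol barrier in free energy (harmonic, 1 atm) above the separated molecules at ωB97M-V/def2-TZVP//B3LYP-D3(BJ)/def2-SVP in the gas phase. If the low modes are treated differently, one obtains a 24.2 kcal/mol barrier in free energy (low modes after Grimme, 1 atm) above the separated molecules at ωB97M-V/def2-TZVP//B3LYP-D3(BJ)/def2-SVP in the gas phase. Changing the standard state of the harmonic value leaves a 22.0 kcal/mol barrier in free energy (harmonic, 1 M) above the separated molecules at ωB97M-V/def2-TZVP//B3LYP-D3(BJ)/def2-SVP in the gas phase.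

What remains is the starting point of the count. The two partners can form a complex on the way to the saddle point, and that complex is a zero of its own. Counted from it, the optimised structures yield a 17.8 kcal/mol barrier in electronic energy above the complex of the two partners at ωB97M-V/def2-TZVP//B3LYP-D3(BJ)/def2-SVP in the gas phase. The free energy from the same zero comes out as a 20.1 kcal/mol barrier in free energy (harmonic, 1 atm) above the complex of the two partners at ωB97M-V/def2-TZVP//B3LYP-D3(BJ)/def2-SVP in the gas phase. How far apart do the two zeros lie on the level of the geometries? There, counted from the complex of the two partners the barrier in electronic energy at B3LYP-D3(BJ)/def2-SVP in the gas phase is 9.4 kcal/mol higher than counted from the separated molecules. The depth of the complex is no sharp number here: in a double-zeta basis close partners borrow each other's basis functions, and that lowers both the complex and the transition state by a few kcal/mol against the separated molecules.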